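`Fc1cccc(-c2ccc[n:3]c2)c1.[CH2:9]1[O:1][O:6]1`

The nitrogen N3 of `Fc1cccc(-c2ccc[n:3]c2)c1` is a ring atom of a pyridine: it bears no substituent and no hydrogen, and its two ring neighbours are carbons that each bear one hydrogen. The aryl group stands on the ring carbon separated from N3 by one ring carbon. This group is a phenyl ring with its fluorine meta to the bond between the two rings. The partner `[CH2:9]1[O:1][O:6]1` is a three-membered ring of C9, O1 and O6, in which C9 is a methylene carbon with two hydrogens and no other substituent, and the two oxygens are joined to each other as well as to C9. Neither N3 nor O1 carries a formal charge as drawn. The reaction as drawn is `Fc1cccc(-c2ccc[n:3]c2)c1.[CH2:9]1[O:1][O:6]1>>Fc1cccc(-c2ccc[n+:3]([O-:1])c2)c1.[CH2:9]=[O:6]`. The step drawn here, read from left to right, is an oxidation of a pyridine at nitrogen to its N-oxide by a dioxirane.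

N3 is the atom that receives an oxygen, and O1 is the oxygen it receives. The new bond N3-O1 forms. O1 loses both of its bonds within the three-membered ring: O1-O6 breaks and O1-C9 breaks. O6-C9 rises to a double bond. In the product `Fc1cccc(-c2ccc[n+:3]([O-:1])c2)c1`, N3 bears O1 as a new substituent, with a formal positive charge on N3 and a formal negative charge on O1. The second product, `[CH2:9]=[O:6]`, is formaldehyde, with O6 as its carbonyl oxygen on C9.

Both barriers count from the separated molecules, at B3LYP-D3(BJ)/def2-SVP, with geometries and harmonic frequencies of that level, as ideal gases at 298.15 K and 1 atm each; in this class two molecules meet at the saddle point. The Gibbs free energy of activation is the electronic barrier plus the changes in zero-point energy and thermal enthalpy, plus the entropy term, which is minus the temperature times the change in entropy. This step's barrier goes from 10.1 kcal/mol in electronic energy to 20.4 kcal/mol in free energy: by +10.3 kcal/mol. The entropy term alone comes to +10.4 kcal/mol: at the saddle point two molecules move as one unit, and free motion has turned into vibration. The corrections of 33 counted steps of the class have a median of +11.9 kcal/mol; four fifths lie from +9.9 kcal/mol to +12.5 kcal/mol; the step told here lies inside that range. For a further step of the class: its electronic barrier plus 11.9 kcal/mol, margin 2.0 kcal/mol: enough in at least four of five counted steps. On this step the rule predicts 22.0 kcal/mol, the calculation finds 20.4 kcal/mol, 1.6 kcal/mol away, inside the margin.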